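Step to keep in mind for later: `C=C/[CH:8]=[N+:2](\C)[CH2-:6].C[C:3]#[C:4]c1ncco1>>C=C[C@@H:8]1[N:2](C)[CH2:6][C:3](C)=[C:4]1c1ncco1`.

First thought of the forecaster on seeing these structures: this ylide should be a high-lying, electron-rich dipole, with only a vinyl on C8 and no carbonyl or aryl on either terminus.

The step drawn here, read from left to right, is a 1,3-dipolar cycloaddition of an azomethine ylide to an alkyne.

Partner A is `C=C/[CH:8]=[N+:2](/[CH2-:6])C`, which bears N2, C6 and C8, and partner B is `C[C:3]#[C:4]c1ncco1`, which bears C3 and C4.

Reading the drawing first. N2 carries a methyl group and a formal plus, and it stands between C8 and C6. C8 carries the vinyl group and one hydrogen. C6 is the methylene end, with the formal minus on it. In the other molecule C3 carries a methyl group and C4 carries the oxazole ring, joined through the ring carbon between oxygen and nitrogen. Two bonds form, C8-C4 and C6-C3. The product has a five-membered ring made of N2, C6, C3, C4 and C8, with a double bond between C3 and C4. C8-N2 drops to a single bond. The vinyl group, the oxazole ring and both methyl groups stay outside the new ring.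

Back to the forecast. The forecaster reasoned that the oxazole on C4 would conjugate with the triple bond and lower its empty orbital. It expected the larger acceptor lobe of that orbital to lie on C3, the carbon remote from the ring. The donor lobe of the ylide should be largest on the unsubstituted terminus C6. The forecaster thought C8-C4 would have the harder job of joining two substituted carbons. One would then expect C6-C3 to run clearly ahead of C8-C4 at the transition state, with C6-C3 the shorter of the two. The forecaster judged that a non-stabilized dipole meeting an activated alkyne should not need a large climb. The transition state should come early, with both forming bonds still long.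

Now the calculation. Energies are given in electronic energy at PBE0-D3(BJ)/def2-TZVP//B3LYP-D3(BJ)/def2-SVP in the gas phase and a barrier is counted from the complex of the two partners, unless something else is named.

The orbitals come first, one side of the ladder at a time. The occupied side has the HOMO of partner A at -4.2 eV at B3LYP-D3(BJ)/def2-SVP and the HOMO of partner B at -6.4 eV at B3LYP-D3(BJ)/def2-SVP. The empty side has the LUMO of partner A at -0.9 eV at B3LYP-D3(BJ)/def2-SVP and the LUMO of partner B at -1.0 eV at B3LYP-D3(BJ)/def2-SVP. The gap from the HOMO of partner A to the LUMO of partner B at B3LYP-D3(BJ)/def2-SVP, 3.1 eV, is smaller than the gap from the HOMO of partner B to the LUMO of partner A at B3LYP-D3(BJ)/def2-SVP, 5.5 eV.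

Next question: how high is the climb to the saddle point? The calculation gives a 4.5 kcal/mol barrier in electronic energy above the complex of the two partners at PBE0-D3(BJ)/def2-TZVP//B3LYP-D3(BJ)/def2-SVP in the gas phase. The blind forecast of 11.0 kcal/mol for the barrier in electronic energy above the complex of the two partners at PBE0-D3(BJ)/def2-TZVP//B3LYP-D3(BJ)/def2-SVP in the gas phase came out 6.5 kcal/mol too high.

Beyond the saddle point the step ends at the product, with a -75.8 kcal/mol reaction energy in electronic energy between the minima at the two ends of the path at PBE0-D3(BJ)/def2-TZVP//B3LYP-D3(BJ)/def2-SVP in the gas phase. The path runs in one stage.

Then the ring closure itself: how long are the two forming bonds at the saddle point? The optimised structure has C8-C4 at 2.70 Å at the transition state. The forecast of 2.45 Å for C8-C4 came out 0.25 Å too short.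

The second forming bond comes out with C6-C3 at 2.33 Å. The forecast of 2.20 Å for C6-C3 came out 0.13 Å too short, which counts as a hit.

For scale, the finished ring has C8-C4 at 1.52 Å at the product end of the path and C6-C3 at 1.51 Å.

Lengths alone leave open how much bonding has happened, so on to the electrons. The bond orders are of Wiberg's kind, in the IAO basis and the charges are IAO charges, at B3LYP-D3(BJ)/def2-SVP.

The two new contacts carry a C8-C4 bond order of 0.12 at the transition state and a C6-C3 bond order of 0.25. The bonds of the old skeleton stand at a C8-N2 bond order of 1.33, an N2-C6 bond order of 1.30 and a C4-C3 bond order of 2.49. Charge moves between the molecules as well: partner A has given up 0.19 e of charge at the transition state, and partner B has taken up 0.19 e of charge at the transition state.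

Last, the position of the saddle point on the path. C8-C4 stands at 12% of its change in bond order at the transition state, and C6-C3 stands at 24% of its change in bond order. On average the two forming bonds stand at 18% of their change in bond order. The blind forecast that the transition state would be early holds: the saddle point is early.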